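What the forecaster could see was a drawing of the two molecules and a list of the bonds that change. It could see no energy, no length and no bond order from the calculation. The step is drawn like this: `c1(c(c[c:11]2[n:4][c:6]([cH:1][c:10](COC(=O)/C=C/c3ccc(OC)cc3)[c:7]2c1)[O:2][CH2:8][CH:12]=[CH2:3])OC)OC>>O(c1ccc(/C=C/C(OC[C:10]2=[c:7]3cc(OC)c(c[c:11]3=[N:4][C:6]([C@H:1]2[CH2:3][CH:12]=[CH2:8])=[O:2])OC)=O)cc1)C`. In the reactant an allyl group is joined through O2 to the ring carbon C6, and the neighbouring ring carbon C1 carries a hydrogen. C6 is also bonded to the ring nitrogen N4, and C10 on the other side of C1 bears the methylene of the ester group. In the product C3-C1 forms and C8-O2 breaks. O2 is a carbonyl oxygen on C6, the double bond of the allyl group lies between C12 and C8, and C10-C7 and C11-N4 are drawn as double bonds. The change drawn is a Claisen shift of an allyl aryl ether.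

The forecaster reasoned that the ring would give up its aromatic character at the transition state. It thought this case should be worse than the ordinary one because the bond pattern could not keep the fused benzo ring intact. The forecaster judged that both rings would lose aromatic character in the product. It expected some compensation from the amide-like carbonyl at C6. It also expected the ring nitrogen to make the carbon-oxygen bond somewhat easier to break. The forecaster concluded that the strongly endothermic character should still raise the barrier above that of the ordinary case. The forecaster reasoned that this endothermic character would stretch the breaking bond C8-O2 well at the transition state. It expected the forming bond C3-C1 to be long but fairly advanced.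

Energies and structures come from the neural network potential OrbMol v2. The measure is gas-phase electronic energy, from the reactant-side minimum, where nothing else is named. How high is the step? It comes out with a 46.9 kcal/mol barrier. The blind forecast of 42.0 kcal/mol for the barrier came out 4.9 kcal/mol too low. For the step as a whole the computation yields a 21.3 kcal/mol reaction energy from the first minimum to the last. The path was followed from one starting conformer.

Bond orders are Wiberg values, computed with GFN2-xTB. How far have the bonds changed at the saddle point? The forming and breaking bonds show a C3-C1 bond order of 0.37 at the saddle and a C8-O2 bond order of 0.31. The allyl unit has a C12-C8 bond order of 1.49 and a C3-C12 bond order of 1.43. Around C6 the structure has an O2-C6 bond order of 1.43 and a C6-N4 bond order of 1.26. Elsewhere in the ring stand a C1-C10 bond order of 1.29, a C10-C7 bond order of 1.42 and a C11-N4 bond order of 1.43.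

Now the lengths. The ether bond shows C8-O2 measuring 1.43 Å at the start of the path and C8-O2 measuring 2.08 Å at the saddle point. The guess of 2.30 Å for C8-O2 proved 0.22 Å too long. The new bond has C3-C1 measuring 1.56 Å at the end of the path, set against C3-C1 measuring 2.11 Å at the saddle. The forecast of 2.15 Å for C3-C1 turned out 0.04 Å too long. The potential was built to copy ωB97M-V with def2-TZVPD. To agree with DFT on similar steps, the energy of the saddle point was lowered by three tenths of a kcal/mol.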